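`C[N+:7](=[CH2:8])[N-:4]C(=O)C(F)(F)F.C/[CH:6]=[CH:9]/CO>>C[N:7]1[CH2:8][C@@H:9](CO)[C@H:6](C)[N:4]1C(=O)C(F)(F)F`

`C[N+:7](=[CH2:8])[N-:4]C(=O)C(F)(F)F.CO/[CH:9]=[CH:6]/C>>CO[C@H:9]1[CH2:8][N:7](C)[N:4](C(=O)C(F)(F)F)[C@@H:6]1C`

Taken from left to right as drawn, each of the two reactions is a 1,3-dipolar cycloaddition of an azomethine imine to an alkene.

Same in both members: the azomethine imine on the left-hand side. Its N7 carries a methyl group, a positive formal charge and a double bond to the methylene carbon C8. N7 is also bonded to N4, which has a negative formal charge and a trifluoroacetyl group. The same again: the second molecule on the left is a trans alkene, C9-C6, with a methyl group on C6. The hydroxymethyl member has a hydroxymethyl group on C9 of that alkene; the methoxy member has a methoxy group there.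

Each right-hand side is a single molecule, a saturated five-membered ring with two neighbouring nitrogens. Going round it: N7, C8, C9, C6, N4, and back to N7. New on the right: C8-C9 forms, and N4-C6 forms. C8-N7 drops to a single bond, and C9-C6 drops to a single bond. The formal charges on N7 and N4 are gone.

The one changed group is hydroxymethyl in one member, methoxy in the other. On both sides of each reaction it stands directly on C9, an atom whose bonds change. In the hydroxymethyl member a carbon is the attached atom, with the hydroxyl one atom out. In the methoxy member the oxygen is the attached atom, with the methyl one atom out.

A difference of 1.0 kcal/mol or less is too close to call; above that, the lower reaction energy is the more negative or less positive one; for both members the reaction energy is taken between the separate, relaxed molecules of the two sides, right-hand side less left-hand side; neither the kind of energy nor the medium changes: each number is an electronic reaction energy in the gas phase; at neither level is a structure relaxed again: reactants and products stand as optimised at B3LYP-D3(BJ)/def2-SVP.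

The hydroxymethyl member has a reaction energy of -46.8 kcal/mol at B3LYP-D3(BJ)/def2-SVP, the methoxy member one of -41.8 kcal/mol, so that the hydroxymethyl member lies 5.0 kcal/mol lower.

The hydroxymethyl member's reaction energy at ωB97M-V/def2-TZVP amounts to -48.5 kcal/mol, the methoxy member's to -43.9 kcal/mol: the hydroxymethyl member is lower in reaction energy by 4.6 kcal/mol.

On paper, the methoxy member's reaction forwards and the hydroxymethyl member's backwards add up to an exchange, whose energy is the methoxy member's reaction energy less the hydroxymethyl member's.

Putting ωB97M-V/def2-TZVP in place of B3LYP-D3(BJ)/def2-SVP shifts the hydroxymethyl member's reaction energy by -1.7 kcal/mol and the methoxy member's by -2.1 kcal/mol; the difference between the two changes by 0.4 kcal/mol, from +5.0 kcal/mol to +4.6 kcal/mol.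

In this class, where 288 pairs of 303 reactions are counted, 0.5 kcal/mol is the median size of a difference's change, 2.0 kcal/mol that of a reaction energy's shift; in eight pairs out of ten the change is 1.0 kcal/mol or less; for the 200 pairs that can be ranked at B3LYP-D3(BJ)/def2-SVP, the ranking at ωB97M-V/def2-TZVP is the same in 180, reversed in none and too close to call in 20; this pair is one of the pairs counted for the class.

Given a further pair from this class, estimate the difference at ωB97M-V/def2-TZVP by the one at B3LYP-D3(BJ)/def2-SVP; eight times out of ten the two lie within 1.0 kcal/mol; in 180 of the 200 ranked pairs the lower member stays the same; single reaction energies are shifted at least twice as much, 2.0 kcal/mol against 0.5 kcal/mol in the median; the counts compare one setting with the other and give no verdict on either level.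

The rule, applied to this pair, misses by 0.4 kcal/mol, within the 1.0 kcal/mol allowed; at B3LYP-D3(BJ)/def2-SVP as at ωB97M-V/def2-TZVP, the lower reaction energy belongs to the hydroxymethyl member.

How often such an estimate holds was counted on some computed cases of the class; for further cases it may hold less often.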